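I start with what is drawn. The first molecule is `C[C:6](=[O:7])[C:10](=[C:2]=[O:4])c1ccccn1`. C6 bears a methyl group and a double bond to O7, the acyl oxygen. C10 stands next to C6 and bears the pyridyl ring. C10 is double-bonded to C2, and C2 is double-bonded to O4. That makes C2 the ketene carbon. The partner is `[CH:5]#[C:8]C`. Its triple bond joins C8, which bears a methyl group, to C5, which bears a hydrogen. The two ends of the triple bond differ by that one methyl group.

I read O7, C6, C10 and C2 as one chain of four atoms. Its ends are O7 and C2. Those ends must meet the two ends of the triple bond. Each product holds a six-membered ring with one oxygen in it.

The meeting can go two ways, and I fix the bonds of each. On the substituted carbon at acyl oxygen path, which leads to `C[c:8]1[cH:5][c:2](=[O:4])[c:10](-c2ccccn2)[c:6](C)[o:7]1`, O7-C8 forms and C2-C5 forms. On the substituted carbon at ketene carbon path, which leads to `C[c:6]1[o:7][cH:5][c:8](C)[c:2](=[O:4])[c:10]1-c1ccccn1`, O7-C5 forms and C2-C8 forms. Two bonds form on each path.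

Before I touch a number, I go through what a forecaster made of these structures alone. The forecaster reasoned that the chain of four atoms would add across the triple bond. It reasoned that C2 should be strongly electrophilic because it carries the cumulated carbonyl and is conjugated to the acyl group and the pyridyl ring. It expected that the bond from C2 to the triple bond would form well ahead of the bond to oxygen. To the forecaster the open question was which end of the triple bond should attack C2. The forecaster thought that the methyl group on C8 would donate into the triple bond and make C5 the nucleophilic end. It expected that positive charge building up at the transition state would be best carried on C8. Bonding C2 to C5 would therefore leave C8 electron-poor, and O7 would then close onto that same carbon. Bonding C2 to C8 would push the electron-poor character onto C5 and would bring the methyl group of the partner into the region of the pyridyl ring. The forecaster reasoned that both effects should point the same way. The forecaster expected that the substituted carbon at acyl oxygen path would have the lower barrier. It judged that the gap should be a clear one and that the electronic match should be the main factor.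

I turn to the calculation. Unless something else is named, an energy here is an electronic energy at ωB97M-V/def2-TZVP on geometries from B3LYP-D3(BJ)/def2-SVP in the gas phase, and a barrier is counted from the separated molecules. The blind forecast that the substituted carbon at acyl oxygen path would have the lower barrier holds: the barrier in electronic energy above the separated molecules at ωB97M-V/def2-TZVP//B3LYP-D3(BJ)/def2-SVP in the gas phase on the substituted carbon at acyl oxygen path, 23.3 kcal/mol, is lower than that on the substituted carbon at ketene carbon path, 28.0 kcal/mol. On the size of the gap, the blind forecast of 4.0 kcal/mol for the gap by which the substituted carbon at acyl oxygen path would lie below the other, both barriers taken in electronic energy above the separated molecules at ωB97M-V/def2-TZVP//B3LYP-D3(BJ)/def2-SVP in the gas phase, came out 0.7 kcal/mol too small, which counts as a hit.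

Now I state the computed outcome on its own terms. The substituted carbon at acyl oxygen path is favoured over the substituted carbon at ketene carbon path, of the paths computed, and the barrier in electronic energy above the separated molecules at ωB97M-V/def2-TZVP//B3LYP-D3(BJ)/def2-SVP in the gas phase of the substituted carbon at ketene carbon path lies 4.7 kcal/mol above that of the substituted carbon at acyl oxygen path.

Next I want the shape of each saddle point. The charges are IAO charges and the bond orders are of Wiberg's kind, in the IAO basis, at B3LYP-D3(BJ)/def2-SVP. I start with the substituted carbon at acyl oxygen path, where I read lengths of 2.38 Å for O7-C8 and 1.96 Å for C2-C5 at the transition state of the substituted carbon at acyl oxygen path. At the transition state of the substituted carbon at acyl oxygen path, C2-C5 is further along than O7-C8. Then I move to the substituted carbon at ketene carbon path, where I read lengths of 2.18 Å for O7-C5 and 2.05 Å for C2-C8 at the transition state of the substituted carbon at ketene carbon path. C2-C8 is further along than O7-C5 at the transition state of the substituted carbon at ketene carbon path. I note the position of both saddle points on the way from the molecules to the products: the transition state is early in both paths.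

Then I go through the charges, one atom at a time. I begin with the ketene carbon, where the charge on C2 at the transition state of the substituted carbon at acyl oxygen path, 0.42 e, and that at the transition state of the substituted carbon at ketene carbon path, 0.43 e, are about the same. Next come the two carbons of the triple bond. I find a charge of 0.15 e on C8 at the transition state of the substituted carbon at acyl oxygen path and a charge of -0.25 e on C5. For the other pairing I find a charge of -0.06 e on C8 at the transition state of the substituted carbon at ketene carbon path and a charge of -0.07 e on C5. On O7 I find a charge of -0.46 e on O7 at the transition state of the substituted carbon at acyl oxygen path, set beside a charge of -0.44 e on O7 at the transition state of the substituted carbon at ketene carbon path.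

I still have the two products to look at. The reaction energy in electronic energy between the separate, relaxed molecules of the two sides at ωB97M-V/def2-TZVP//B3LYP-D3(BJ)/def2-SVP in the gas phase on the substituted carbon at acyl oxygen path, -56.5 kcal/mol, is lower than that on the substituted carbon at ketene carbon path, -54.3 kcal/mol.

One last pair of numbers remains. The barrier in electronic energy above the separated molecules at B3LYP-D3(BJ)/def2-SVP in the gas phase on the substituted carbon at ketene carbon path, 21.1 kcal/mol, is higher than that on the substituted carbon at acyl oxygen path, 17.3 kcal/mol.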